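In `CCO[C:1](=O)[O:5]/[CH:3]=[CH:8]\[CH:7]=[N:9]\C>>CCO[C:1](=O)[N:9](C)/[CH:7]=[CH:8]\[CH:3]=[O:5]`, the bond to make is N9-C1 and the bond to break is O5-C1: the ethoxycarbonyl group walks from oxygen to nitrogen along a three-carbon chain. The starting material is a mixed carbonate. Its C1 carries an ethoxy group and a carbonyl oxygen, and through O5 it is tied to the vinyl carbon C3. From C3 a carbon-carbon double bond runs to C8, and C8 is joined by a single bond to C7, the carbon of an imine. The imine nitrogen N9 bears a methyl group. C3, C8 and C7 each carry one hydrogen, with no other substituent on the chain. In plain terms, an enol carbonate and an imine share one open chain. Reactant and product are isomers, each an open chain with no ring drawn. Along the chain, C3-O5 rises to a double bond, C8-C3 drops to a single bond, C7-C8 rises to a double bond and N9-C7 drops to a single bond. The product is a carbamate and an aldehyde in one molecule: N9 now bears C1 beside its methyl group, and O5 is the aldehyde oxygen on C3. This reaction's class has a card (a summary in numbers, counted over reactions of one class), which rests on 36 reactions of our own computing; each is, as drawn, a 1,5-shift of an acyl group from oxygen to nitrogen; all of them start from a 3-(methylimino)prop-1-enyl carboxylate, carbonate, carbamate or thiocarbonate, a 3-(methylimino)prop-1-enyl acetate with a group at position 2, a 3-iminoprop-1-enyl acetate with a carbon group other than methyl on nitrogen, or a 3-(methylimino)prop-1-enyl carboxylate with methyl at position 1 (the carbon that bears oxygen) and a carbon group at position 3 (the imine carbon). At ωB97M-V/def2-TZVP//B3LYP-D3(BJ)/def2-SVP in the gas phase, all energies are electronic; a barrier counts from the minimum at the reactant end of the path. With 10.2 kcal/mol as their median, eight of ten of the card's barriers fall between 7.3 kcal/mol and 15.5 kcal/mol. The card checks itself: one member is left out and estimated by the median of the rest, and so each in turn; the mean miss is 2.1 kcal/mol, and 58% of the members are met within two kcal/mol. Without this reaction in the count the card's median, its estimate, is 10.1 kcal/mol. This reaction's own calculation finds a barrier of 11.0 kcal/mol. The range of eight in ten of the card's barriers has this one inside it. The estimate missed by 0.9 kcal/mol, too low; that is smaller than the card's mean error of 2.1 kcal/mol. At the saddle point, N9-C1 measures 1.83 Å to 1.88 Å in eight of ten of the card's reactions, 1.84 Å by the card's estimate and 1.86 Å in the calculation; O5-C1 measures 1.50 Å to 1.60 Å in eight of ten of the card's reactions, 1.55 Å by the card's estimate and 1.47 Å in the calculation.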